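Where along its path does the saddle point of the step `CCC[C:9]1=[C:2](OC)[CH2:5][C:8](=O)[O:7][CH2:3]1>>CCC[C:9]([C:2](OC)=[CH2:5])=[CH2:3].O=[C:8]=[O:7]` lie, how does that position go with the reaction energy, and where does it stand among the steps of its class?

Read off the structures, C2 bears a methoxy group, whose oxygen stands outside the ring, and C9 bears an unbranched propyl group. C2 and C9 are joined by the ring double bond of the reactant `CCC[C:9]1=[C:2](OC)[CH2:5][C:8](=O)[O:7][CH2:3]1`. C5 is a methylene group between C2 and the carbonyl carbon C8, which carries a doubly bonded oxygen as well as the ring oxygen O7. C3 is another methylene group, between O7 and C9. Neither methylene carbon bears anything beyond its two hydrogens and its two ring neighbours. The ring of the reactant has six atoms, in the order C9, C2, C5, C8, O7, C3.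

The step drawn here, read from left to right, is a retro-hetero-Diels-Alder loss of carbon dioxide from a 3,6-dihydro-2-pyranone to a diene.

Two bonds break in this step. C5-C8 breaks, and C3-O7 breaks. The atoms C8 and O7 leave the ring as one unit with the carbonyl oxygen on C8. Within that unit, O7-C8 rises to a double bond, and C8 then carries two double bonds to oxygen in `O=C=O`. In the remaining chain, C5-C2 rises to a double bond and C9-C3 rises to a double bond. C2-C9 drops to a single bond. The four carbons C3, C9, C2 and C5 make up the chain of the diene `[CH2:3]=[C:9](CCC)[C:2](=[CH2:5])OC`, with C3 and C5 as its methylene ends. C2 still bears the methoxy group and C9 still bears the propyl group, on the two inner carbons of that chain. No bond within either group changes. The atoms can be counted through: the nine carbons of the reactant reappear as eight in the diene and one in the carbon dioxide, and of the three oxygens only the methoxy oxygen stays with the diene.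

Counted from the minimum at the reactant end of the path, the energies are electronic, at B3LYP-D3(BJ)/def2-SVP in the gas phase; how far a bond has come is measured by the share made of its change in Wiberg bond order from end to end of the path. 28.7 kcal/mol up to the saddle point, -5.0 kcal/mol from end to end of the path. At the saddle point C5-C8 measures 1.67 Å (bond order 0.74) and C3-O7 measures 2.19 Å (bond order 0.28). At the saddle point the two breaking bonds have come 47% of their way on the mean; its class, 409 steps computed alike, has a median of 53%, with eight of ten from 50% to 56%: this step lies under the lower end of that span. Cut in two at their median reaction energy, -0.4 kcal/mol, these steps stand so: the half with the lower reaction energies has its saddle points at a median of 53%, the other half at 54%: within a point of each other: in this class the two halves do not part; this step is of the half with the lower reaction energies. Beside two other classes computed alike, from the most downhill on, each with its median reaction energy and the median of how far the bonds have come at its saddle points: a 1,3-dipolar cycloaddition of a nitrile oxide to an alkene, 1,461 steps: -34.6 kcal/mol, 26%; a four-electron ring opening of a 2H-oxete, 209 steps: -27.6 kcal/mol, 48%; this step's class, 409 steps: -0.4 kcal/mol, 53%. Of every 100 steps of this step's class 0 have the bond in C5-C8's place further along at the saddle point, 100 the one in C3-O7's place, and in 0 the two are level or no call can be made; in this step C3-O7 is the further along. On a next step of this step's class allow for 3 points to either side of the class's median: eight of ten or more of its steps lie within that. At the more reliable ωB97M-V/def2-TZVP the median reaction energy for the 1,3-dipolar cycloaddition of a nitrile oxide to an alkene would be about -45 kcal/mol in place of -34.6 kcal/mol.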